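A: `[Pd+:2]<-1([C@@H:1](C(OC)=O)[CH2:5]c2c(C)cc(cc2)OCc2cc(CC)ccc2OC)<-[P:4](CC[P:6]1(c1ccccc1)c1ccccc1)(c1ccccc1)c1ccccc1>>[PdH+:2]<-1<-2(<-[CH:5](c3c(C)cc(cc3)OCc3c(ccc(c3)CC)OC)=[CH:1]2C(=O)OC)<-[P:6](c2ccccc2)(CC[P:4]1(c1ccccc1)c1ccccc1)c1ccccc1` Start at the far end: a benzene ring with a methoxy group and, para to it, an ethyl group.

B: Beside the methoxy, a methylene and an ether oxygen lead to a second benzene ring, which carries a methyl group and meets C5 para to that oxygen.

A: C5 is a methylene holding H5. It is bonded to C1, which carries a methyl ester and sits on Pd2, and P4 and P6 each carry phenyl groups.

B: The step is a beta-hydride elimination at cationic palladium.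

A: Where do the numbers come from?

B: OrbMol v2 (a neural network potential) yielded energies and structures.

A: What else holds the metal?

B: At the start Pd2 holds bis(diphenylphosphino)ethane. The whole is a singly charged cation, taken without a counterion.

A: Which atoms move?

B: In the drawing Pd2-H5 forms while C5-H5 breaks; C5 joins Pd2 as part of the bound alkene.

A: What does the drawing leave open at the start?

B: At the start H5 and C5 are held by Pd2 in an agostic contact, which the drawing omits.

A: What lies opposite what on the metal?

B: On Pd2, C1 lies opposite P4 at the start and the former H5 opposite P6 at the end, and no rearranged form was computed.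

A: And how does the alkene end up arranged?

B: The bound alkene ends with its two groups on opposite sides of the double bond.

A: Walk the hydrogen over.

B: In the starting form C5-H5 is 1.15 Å, at the top of the barrier 1.68 Å. Pd2-H5 is 1.60 Å at the top of the barrier and 1.57 Å in the final form.

A: And the carbons?

B: Pd2-C5 is 2.40 Å in the starting form and 2.26 Å at the top of the barrier. C1-C5 goes from 1.51 Å in the starting form to 1.41 Å at the top of the barrier and to 1.37 Å in the final form. At the top of the barrier Pd2-C1 measures 2.15 Å; it is 2.04 Å in the starting form and 2.32 Å in the final form.

A: What do the phosphorus atoms do meanwhile?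

B: In the starting form Pd2-P6 is 2.23 Å, at the top of the barrier 2.32 Å, in the final form 2.37 Å. Pd2-P4 is 2.35 Å in the starting form, 2.29 Å at the top of the barrier and 2.24 Å in the final form. The angle C1-Pd2-P6 is 93° in the starting form, 98° at the top of the barrier and 96° in the final form.

A: Which level sets the energies?

B: OrbMol v2 aims to copy ωB97M-V/def2-TZVPD; a small network trained at that level on like steps corrected its electronic energies.

A: Is anything missing from them?

B: Electronic energies contain no zero-point energy, and a hydrogen moves in this step.

A: Now the energies.

B: Values are gas-phase electronic energy, measured from the first minimum, unless said otherwise. The step takes a climb of 7.7 kcal/mol in electronic energy to the saddle point and a free energy barrier of 7.9 kcal/mol at 298 K and one atmosphere (Grimme's treatment of low modes). One initial conformer lies behind the barrier.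

A: And the end of the step?

B: The end lies 1.3 kcal/mol above the start in electronic energy. The correction enters the electronic energy only, and the thermal terms are the potential's own. In free energy at 298 K, the end minus the start is 1.8 kcal/mol.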